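`[CH2:2]=[N+:9]=[N-:1].O=C(C(F)(F)F)[C:7]1=[CH:8]CCC1`

Two bonds have to be made, C2-C7 and N1-C8, in this reaction: `[CH2:2]=[N+:9]=[N-:1].O=C(C(F)(F)F)[C:7]1=[CH:8]CCC1>>O=C(C(F)(F)F)[C@:7]12CCC[C@H:8]1[N:1]=[N:9][CH2:2]2`. No bond is drawn as broken outright. I read the partners one at a time. One is `[CH2:2]=[N+:9]=[N-:1]`. C2 is its methylene carbon. It carries two hydrogens and is double-bonded to N9. N9 is the central nitrogen, with the formal positive charge. N1 is the terminal nitrogen, with the formal negative charge. The other partner is `O=C([C:7]1=[CH:8]CCC1)C(F)(F)F`. C7 and C8 are the two carbons of the ring double bond, in a ring of five carbons. C7 carries the carbonyl group, and the carbonyl carbon carries the trifluoromethyl group. C8 carries one hydrogen. C2 has to bind C7. N1 has to bind C8. In the drawn product C2-N9 drops to a single bond, and C7-C8 drops to a single bond as well. A double bond stays drawn between N1 and N9. C2, N9, N1, C8 and C7 then stand in a new ring of five atoms, which shares C7 and C8 with the old ring. I commit to this reading of the drawing.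

The step drawn here, read from left to right, is a 1,3-dipolar cycloaddition of a diazo compound to an alkene.

Now I need my terms. Unless something else is named, barriers are counted from the complex of the two partners and given in electronic energy, in the gas phase, at B3LYP-D3(BJ)/def2-SVP. By bond order is meant the Wiberg bond order in the IAO basis, by charge the IAO charge.

I watch two pairs of atoms along the path: C2 with C7, and N1 with C8. 4% of the way along the stretch of the path in which the bonds change, the electronic energy at B3LYP-D3(BJ)/def2-SVP in the gas phase lies 5.8 kcal/mol above the complex of the two partners; C2-C7 measures 2.73 Å (bond order 0.05), N1-C8 measures 2.48 Å (0.09).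

Where does the transition state lie? The transition state lies at 43% of the stretch of the path in which the bonds change. In the calculation the reacting atoms C2, N9, N1, C8 and C7 form a ring of five atoms there. Its shape is s-cis, with the oxygen of the carbonyl group on C7 on the same side of its bond to C7 as the double bond C7-C8. I go back to my two pairs, C2 with C7 and N1 with C8. 43% of the way along the stretch of the path in which the bonds change, the electronic energy at B3LYP-D3(BJ)/def2-SVP in the gas phase lies 14.8 kcal/mol above the complex of the two partners; C2-C7 measures 2.31 Å (bond order 0.30), N1-C8 measures 2.10 Å (0.39).

How high is the climb? The computed answer is a barrier of 14.8 kcal/mol in electronic energy above the complex of the two partners at B3LYP-D3(BJ)/def2-SVP in the gas phase. Right beside it stands a barrier of 16.5 kcal/mol in electronic energy above the complex of the two partners at ωB97M-V/def2-TZVP//B3LYP-D3(BJ)/def2-SVP in the gas phase. The path runs in one stage.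

Is this transition state early or late? Early or late is judged here by the bond orders: on average the two forming bonds have come 35% of their way at the transition state (early under 40%, late over 60%), which makes it early; the place on the way, in per cent of the stretch, is a second measure.

What then remains? At 43% of the stretch of the path in which the bonds change, the path is not yet at its end: the energy there lies 39.9 kcal/mol above the minimum at the product end of the path. The step carries a reaction energy of -25.1 kcal/mol in electronic energy between the minima at the two ends of the path at B3LYP-D3(BJ)/def2-SVP in the gas phase. This step's reaction energy is better taken from ωB97M-V/def2-TZVP, which on the same geometries gives -33.0 kcal/mol.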